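What could the forecaster see, and what could it not? It saw two structures and the bonds that change, and no number from any calculation reached it. The step as drawn is `CO[B:7](OC)[C@@H:8]1[CH:6]=[CH:1][CH:4]=[C:3]1CC#N>>CO[B:7](OC)[C@H:6]1[CH:8]=[C:3](CC#N)[CH:4]=[CH:1]1`. As drawn, from left to right, this step is a [1,5]-sigmatropic shift of a boryl group around a cyclopentadiene ring.

What can be read off the drawing? The ring has five carbons: C8, C6, C1, C4 and C3. In the reactant, B7 carries two methoxy groups and sits on C8, and the cyanomethyl group stands on C3. In the product, B7 sits on the neighbouring carbon, C6, and the cyanomethyl group is still on C3. So B7-C8 breaks and B7-C6 forms. The ring's double bonds shift with it: C8-C3 and C1-C4 rise to double bonds, while C6-C1 and C4-C3 drop to single bonds.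

What could be reasoned from that alone? The forecaster pictured boron sliding across the ring and bridging C8 and C6 with partial bonds. It expected both contacts to be stretched in that bridged geometry. It reasoned that boron would sit roughly symmetrically between the two carbons, so the transition state should be central. The empty p orbital on boron was thought to help the migration by accepting electron density from the ring. The forecaster argued that the oxygen lone pairs of the methoxy groups would blunt that acceptor character, and it reasoned that the barrier should go up as a result.

What has to be established next? There must be a real saddle point between the two ends. The transition state on this path has a single imaginary frequency of 422i cm-1.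

How long are the two contacts there? The ends of the path supply the yardstick, with B7-C8 at 1.60 Å at the reactant end of the path and B7-C6 at 1.60 Å at the product end of the path. On the breaking side, the optimised structure has B7-C8 at 1.82 Å at the transition state. The forecast of 2.10 Å for B7-C8 was 0.28 Å too long. The forming side comes with B7-C6 at 1.83 Å. The forecast of 2.20 Å for B7-C6 was 0.37 Å too long. Set next to each other, B7-C6 at the transition state, 1.83 Å, and B7-C8, 1.82 Å, are about the same.

Can a length alone say how far a bond has travelled? A second measure is worth having. By bond order is meant the Wiberg bond order in the IAO basis, by charge the IAO charge, at B3LYP-D3(BJ)/def2-SVP. The calculation has B7-C8 with a bond order of 0.47 at the transition state and B7-C6 with a bond order of 0.47. And what is the ring doing at that point? One pair of ring bonds stands as C8-C3 with a bond order of 1.29 and C1-C4 with a bond order of 1.45. The second pair stands as C6-C1 with a bond order of 1.32 and C4-C3 with a bond order of 1.42.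

Where, then, does the transition state lie between the two ends? Two bonds need checking, each against its own full change. B7-C6 stands at 51% of its change in bond order, while B7-C8 stands at 49% of its change in bond order. The imaginary mode offers an independent check on the same pair. B7-C6 makes up 49% of the stretching of the two forming and breaking bonds in the imaginary mode, and B7-C8 makes up 51% of the stretching of the two forming and breaking bonds in the imaginary mode. On average the two forming and breaking bonds stand at 50% of their change in bond order at the transition state. The blind forecast that the transition state would be central holds: this is a central transition state.

Only the energies remain open, and they need a convention before they mean anything. Here the level is ωB97M-V/def2-TZVP//B3LYP-D3(BJ)/def2-SVP in the gas phase, energies are told in electronic energy and a barrier is measured from the minimum at the reactant end of the path, save where something else is named. How do the two ends of the path compare? The step carries a 2.7 kcal/mol reaction energy between the minima at the two ends of the path, in electronic energy at ωB97M-V/def2-TZVP//B3LYP-D3(BJ)/def2-SVP in the gas phase. And how high is the pass between them? The path has a barrier that comes to 15.8 kcal/mol above the minimum at the reactant end of the path, in electronic energy at ωB97M-V/def2-TZVP//B3LYP-D3(BJ)/def2-SVP in the gas phase. The blind forecast of 22.0 kcal/mol for the barrier in electronic energy above the minimum at the reactant end of the path at ωB97M-V/def2-TZVP//B3LYP-D3(BJ)/def2-SVP in the gas phase was 6.2 kcal/mol too high.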